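I write the step down: `C[C:4](C)=[O+:9][O-:2].Clc1ccccc1C[OH:3]>>C[C:4](C)([O:9][OH:2])[O:3]Cc1ccccc1Cl`. C4-O3 forms. O2-H3 forms. O3-H3 breaks. That makes two bonds made and one lost, and C4-O9 drops to a single bond. The step drawn here, read from left to right, is a gas-phase addition of the O-H bond of a single water or alcohol molecule across a carbonyl oxide. Partner A is `C[C:4](C)=[O+:9][O-:2]`, which bears O2, C4 and O9, and partner B is `[OH:3]Cc1ccccc1Cl`, which bears O3 and H3.

What sits around the reacting atoms? C4 carries two methyl groups and O9. O9 bears the formal plus charge, and the end atom O2 bears the formal minus charge. In the other molecule, O3 stands on a methylene group. That methylene stands on a benzene ring, and the neighbouring ring carbon carries a chlorine.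

H3 has to travel from O3 to O2. Does it leave O3 in the same motion that brings it to O2? Where between the two sides does the transition state lie? I go to the geometry. The optimised structure has lengths of 2.07 Å for C4-O3 and 1.36 Å for O2-H3 and 1.12 Å for O3-H3 at the transition state. For comparison I take O3-H3 measuring 0.99 Å at the reactant end of the path, with O2-H3 measuring 0.97 Å at the product end of the path and C4-O3 measuring 1.43 Å. Along the path O2-H3 and O3-H3 change together, and the path has a single stage.

Now I need a measure of progress. By bond order is meant the Wiberg bond order in the IAO basis, by charge the IAO charge, at B3LYP-D3(BJ)/def2-SVP. How far has each bond come? C4-O3 has covered 31% of the way to its product bond order at the transition state. O2-H3 has covered 28% of the way to its product bond order, and O3-H3 has covered 27% of the way to its product bond order. On average the three forming and breaking bonds stand at 29% of their change in bond order, and the transition state is early. What of C4-O9? I find a C4-O9 bond order of 1.35 at the transition state.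

Does either partner hand charge to the other? I read a net charge of 0.00 e on partner A at the transition state and a net charge of 0.00 e on partner B at the transition state.

I turn to the energies. Barriers are counted from the separated molecules; unless something else is named they are given in free energy (harmonic, 1 atm), in the gas phase, at ωB97M-V/def2-TZVP//B3LYP-D3(BJ)/def2-SVP. What does it cost to bend each partner into shape? The electronic distortion energy of partner A at B3LYP-D3(BJ)/def2-SVP in the gas phase, 17.7 kcal/mol, is larger than that of partner B, 14.8 kcal/mol. On the other side of the ledger stands an electronic interaction energy of -38.1 kcal/mol between the two distorted partners at the transition state at B3LYP-D3(BJ)/def2-SVP in the gas phase.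

How high is the climb? The calculation gives a barrier of 10.9 kcal/mol in free energy (harmonic, 1 atm) above the separated molecules at ωB97M-V/def2-TZVP//B3LYP-D3(BJ)/def2-SVP in the gas phase. Where does the step end? In the calculation it closes with a -28.2 kcal/mol reaction energy in free energy (harmonic, 1 atm) between the separate, relaxed molecules of the two sides at ωB97M-V/def2-TZVP//B3LYP-D3(BJ)/def2-SVP in the gas phase.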